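Two bonds have to break in `Clc1ccc([C:11]2=[CH:3][C@H:1]3[CH:5]=[CH:7][C@@H:8]2[CH2:2][CH2:9]3)cc1>>Clc1ccc(-[c:11]2[cH:3][cH:1][cH:5][cH:7][cH:8]2)cc1.[CH2:2]=[CH2:9]`, C1-C9 and C8-C2, and no bond has to form between atoms that were unbonded. The reactant `Clc1ccc([C:11]2=[CH:3][C@H:1]3[CH:5]=[CH:7][C@@H:8]2[CH2:2][CH2:9]3)cc1` is a bicyclic diene in which the bridgehead carbons C1 and C8 are linked by three bridges of two carbons each. One bridge runs through C3 and C11, joined by a double bond, with the chlorophenyl group on C11. A second runs through C5 and C7, also joined by a double bond. The third is the saturated bridge of the methylene carbons C9 and C2, with C9 on C1 and C2 on C8. Any two bridges close a six-membered ring as drawn, so the skeleton holds three such rings.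

The two bonds that must break are the ones tying the saturated bridge to the rest of the skeleton. Its two carbons leave as ethene, `[CH2:2]=[CH2:9]`, and C2-C9 rises to a double bond. The other four bridge carbons and the two bridgehead carbons stay joined as one ring, and the second product, `Clc1ccc(-[c:11]2[cH:3][cH:1][cH:5][cH:7][cH:8]2)cc1`, carries it as a benzene ring with the chlorophenyl group on C11. In that ring C1-C3, C1-C5, C11-C8 and C8-C7, single as drawn in the reactant, gain double-bond character, while C3-C11 and C7-C5, double as drawn in the reactant, go down in order. No hydrogen moves in this step: C1 and C8 each keep the one hydrogen they bear.

Each number in a solvent rests on single points at the gas-phase geometries, in electronic energy at B3LYP-D3(BJ)/def2-SVP, and is set against the gas phase; the barrier is counted from the minimum at the reactant end of the path; up to 0.5 kcal/mol counts as about the same. In the calculation this loss of ethene has a barrier of 29.3 kcal/mol in the gas phase. The conductor-like model lowers the barrier by 0.4 kcal/mol in acetonitrile and lowers it by 0.2 kcal/mol in toluene: both count as about the same as in the gas phase. SMD raises the barrier by 0.2 kcal/mol in acetonitrile and raises it by 0.6 kcal/mol in toluene: the first counts as about the same as in the gas phase. For toluene SMD leaves the barrier 0.8 kcal/mol above the conductor-like model's, the larger of the two gaps between the models. By charge is meant the IAO charge. C1 and C8 are the bridgehead carbons, C2 and C9 the methylene carbons of the bridge that leaves, C3, C5 and C7 the alkene carbons that bear one hydrogen each, and C11 the alkene carbon that bears the chlorophenyl group; at them C1-C9 and C8-C2 break, C2-C9 rises to a double bond, C1-C3, C1-C5, C11-C8 and C8-C7 gain double-bond character, and C3-C11 and C7-C5 go down in order. At the transition state the labelled atoms bear about as much charge, signs aside, as at the reactant end of the path. Of every 100 steps computed alike whose labelled atoms bear about as much charge, signs aside, at the transition state, acetonitrile in the conductor-like model lowers the barrier in 46, leaves it about the same in 36 and raises it in 18: this step is one of the 36 with about the same barrier; in SMD acetonitrile leaves this step's barrier about the same.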